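The bonds to be made and broken can be read straight off the drawing, `CC(C)(C)O[CH2:6][C:4](=O)[N:9]=[N+:1]=[N-:5]>>CC(C)(C)O[CH2:6][N:9]=[C:4]=O.[N:1]#[N:5]`. C6-N9 forms, C6-C4 breaks and N9-N1 breaks. That is one new bond and two lost ones; C4-N9 rises to a double bond and N1-N5 rises to a triple bond.

Take the left side atom by atom, as you would when checking a route. This is an acyl azide. A tert-butoxy group stands on the methylene carbon C6 through its ether oxygen. C6 is joined to the carbonyl carbon C4, and C4 carries the azide chain N9, N1, N5. As drawn, N9 is bonded to C4 and double-bonded to N1, N1 bears the formal plus charge, and N5 at the end of the chain bears the formal minus charge.

What stands on the right side? The methylene carbon C6 is now bonded to N9, and N9 is double-bonded to C4, which keeps its oxygen. That is an isocyanate, with the ether end untouched. N1 and N5 leave as a molecule of dinitrogen, with no formal charge on either atom. The organic product keeps every carbon and oxygen of the starting material, and it keeps N9.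

So the chain is reconnected: C6 changes partners, from C4 to N9, in the same step in which N9 parts from N1. C4 ends up bonded to N9 and to its oxygen alone. The tert-butoxy group and the carbonyl oxygen stand outside the list of changing bonds, and they come through as drawn.

How much energy does this reshuffling cost?

Energies are electronic, at B3LYP-D3(BJ)/def2-SVP; the barrier is counted from the minimum at the reactant end of the path; each number in a solvent rests on single points at the gas-phase geometries and is set against the gas phase; 0.5 kcal/mol or less counts as about the same.

The calculation gives this step a barrier of 35.0 kcal/mol in the gas phase.

In acetonitrile the conductor-like model lowers the barrier by 1.2 kcal/mol and SMD lowers it by 0.8 kcal/mol.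

In toluene the conductor-like model lowers the barrier by 0.7 kcal/mol and SMD lowers it by 0.5 kcal/mol: the second counts as about the same as in the gas phase.

Acetonitrile and toluene leave the barrier about where the other does, 0.5 kcal/mol apart, both in the conductor-like model.

Charges are IAO charges.

The labelled atoms are, as drawn, the methylene carbon C6, the carbonyl carbon C4 and the azide nitrogens N9, N1 and N5: at them C6-N9 forms, C6-C4 and N9-N1 break, C4-N9 rises to a double bond and N1-N5 rises to a triple bond.

The labelled atoms bear 0.38 e less charge, whatever its sign, at the transition state than at the reactant end of the path.

In every 100 steps computed alike whose labelled atoms bear over 0.10 e less charge, signs aside, at the transition state, acetonitrile in the conductor-like model lowers the barrier in 31, raises it in 33 and leaves it about the same in 36: this step belongs to the 31 with the lower barrier; in SMD acetonitrile lowers this step's barrier.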